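Which bonds have to be made and broken in `COC(=O)Oc1ccccc1-[c:3]1[n:8][n:1][n:4](C)[n:9]1>>COC(=O)Oc1ccccc1[C:3]#[N+:9][N-:4]C.[N:8]#[N:1]`? C3-N8 and N4-N1 break, and every pair of atoms bonded on the right is already bonded on the left. As drawn, from left to right, this step is a loss of dinitrogen from a 2-substituted tetrazole to a nitrile imine.

What do you have on the left? You have a tetrazole, a five-membered ring of one carbon and four nitrogens. Start at the carbon and go round: C3 is joined to N8, N8 to N1, N1 to N4, N4 to N9, and N9 to C3. Where are the substituents? N4 carries a methyl group and stands between N1 and N9. C3 carries a benzene ring, and the ring carbon next to the point of attachment bears the oxygen of a methyl carbonate group.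

What do you get on the right? You get two molecules. One is dinitrogen, `[N:8]#[N:1]`, made up of N8 and N1, with a triple bond drawn between them. The other is `COC(=O)Oc1ccccc1[C:3]#[N+:9][N-:4]C`. Look at C3 in it: this carbon has two neighbours, the benzene ring and N9, and the C3-N9 bond is drawn triple. N9 carries a formal positive charge. N4, bonded to N9 and to the methyl group, carries a formal negative charge.

The geometries come from B3LYP-D3(BJ)/def2-SVP and stay the same at both levels; all energies are electronic energies in the gas phase; by reaction energy is meant the difference between the separate, relaxed molecules of the two sides. For this step the calculation gives a reaction energy of 24.8 kcal/mol at B3LYP-D3(BJ)/def2-SVP and of 18.6 kcal/mol at B3LYP-D3(BJ)/def2-TZVP; the shift is -6.2 kcal/mol. Within the class, over 274 counted steps, shifts run from -7.6 kcal/mol to -6.4 kcal/mol in eight cases of ten, with a median of -7.1 kcal/mol; this step is among those counted and lies over that span. With a further step of this class in hand, take 7.1 kcal/mol off its reaction energy at B3LYP-D3(BJ)/def2-SVP to estimate the one at B3LYP-D3(BJ)/def2-TZVP, give or take 0.7 kcal/mol (how far that span reaches from its median); the margin is on the shift between the two levels alone, not on how accurate either level is. On this step: 24.8 kcal/mol less 7.1 kcal/mol gives 17.7 kcal/mol, against 18.6 kcal/mol at B3LYP-D3(BJ)/def2-TZVP, 0.9 kcal/mol away, outside the margin.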